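The forecaster could see the drawn structures, the bonds that change, the level and the medium; it could see no number from the calculation. What can anyone read off the drawing of `C[C@:8]12C[C@H](C3CCC3)[C@H:5]([CH:9]=[N:7]1)[N:4]=[N:6]2`? It is a bicyclic molecule. C8 carries a methyl group and is bonded to N7, to N6 and to a ring methylene. C5 is bonded to N4, to C9 and to the carbon that bears the cyclobutyl group. N4 and N6 make up the azo bridge, while C9 and N7 make up the imine. The reaction to be judged is `C[C@:8]12C[C@H](C3CCC3)[C@H:5]([CH:9]=[N:7]1)[N:4]=[N:6]2>>C[C:8]1=[N:7][CH:9]=[CH:5][C@@H](C2CCC2)C1.[N:4]#[N:6]`. The bonds C8-N6 and N4-C5 break. C8-N7 rises to a double bond, C5-C9 rises to a double bond, C9-N7 drops to a single bond and N6-N4 rises to a triple bond. What stays behind is the six-membered ring of `CC1=NC=C[C@@H](C2CCC2)C1`, beside `N#N`. The drawing is silent on three matters: how stretched each breaking bond is at the top of the path, how far along that top stands, and how high it lies.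

The forecaster reasoned that two bonds to nitrogen must loosen at once while both bridgehead carbons rehybridise, and it judged that this extrusion should be no trivial matter. The forecaster thought that the imine already in the ring would supply part of the conjugation, and it guessed one figure for the barrier on a scale below that of a saturated azo bicycle. The two breaking bonds were expected to differ. The forecaster argued that the methyl group and N7 should stabilise the character developing at C8, so C8-N6 should run ahead and stretch a long way. The forecaster thought that C9 would be a poorer donor to C5, so N4-C5 should lag and stay less stretched. The forecaster reasoned that the new triple bond would make the step so strongly exergonic that the transition state should come early.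

A sceptic starts with the object itself. Is this structure a saddle point at all? The optimised structure has a single imaginary frequency of 497i cm-1. Which of the two breaking bonds carries that motion? C8-N6 makes up 47% of the stretching of the two breaking bonds in the imaginary mode, and N4-C5 makes up 53% of the stretching of the two breaking bonds in the imaginary mode.

The next thing to pin down is the distance at the bridgehead that carries the methyl group. The path starts from a C8-N6 distance of 1.52 Å at the reactant end of the path and arrives at a C8-N6 distance of 1.82 Å at the transition state. The forecast of 2.25 Å for C8-N6 was 0.43 Å too long.

What about the other site, on the carbon next to the imine? Here the path starts from an N4-C5 distance of 1.51 Å at the reactant end of the path and arrives at an N4-C5 distance of 1.83 Å at the transition state. The forecast of 1.95 Å for N4-C5 was 0.12 Å too long, which counts as a hit. Set side by side, C8-N6 at the transition state, 1.82 Å, and N4-C5, 1.83 Å, are about the same.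

Distances say nothing directly about how much bond remains at each site, so the question has to be asked again in another currency. Charges are IAO charges and bond orders are Wiberg bond orders in the IAO basis, at B3LYP-D3(BJ)/def2-SVP. The saddle point shows a bond order of 0.56 for C8-N6 at the transition state and a bond order of 0.58 for N4-C5. The bond order of C8-N6 at the transition state, 0.56, and that of N4-C5, 0.58, are about the same. The ring around them has a bond order of 1.25 for C8-N7 at the transition state, a bond order of 1.24 for C5-C9 and a bond order of 1.58 for C9-N7. Between the two nitrogens stands a bond order of 2.33 for N6-N4.

Does any stretch of the path see one site move alone? Along the path the bonds change in one stage, and along the path C8-N6 and N4-C5 change together. How far has each site come by the top? C8-N6 has made 39% of its change in bond order at the transition state, and N4-C5 has made 39% of its change in bond order. On average the two breaking bonds stand at 39% of their change in bond order. On the position of the saddle point along the path, the blind forecast that the transition state would be early holds: the transition state is early.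

The height is the last open matter, and an energy means nothing until its terms are fixed. The level is M06-2X/def2-TZVP//B3LYP-D3(BJ)/def2-SVP in the gas phase and the energies are given in free energy (low modes after Grimme, 1 M), unless something else is named; a barrier is counted from the reactant at its lowest located minimum. Overall the step carries a reaction energy of -49.7 kcal/mol in free energy (low modes after Grimme, 1 M) between the separate, relaxed molecules of the two sides at M06-2X/def2-TZVP//B3LYP-D3(BJ)/def2-SVP in the gas phase. Does a surrounding continuum move the top of the path? As computed, going from the gas phase to the SMD (solvation model based on density) continuum model of acetonitrile at B3LYP-D3(BJ)/def2-SVP, in electronic energy, raises the barrier, counted from the reactant at its lowest located minimum, by 2.2 kcal/mol. Going from the gas phase to a conductor-like polarizable continuum model of toluene at B3LYP-D3(BJ)/def2-SVP, in electronic energy, moves the barrier, counted from the reactant at its lowest located minimum, by 1.0 kcal/mol, which counts as about the same. And how much hangs on the choice of method? In the calculation, keeping the structures of the saddle point and of the minima on both sides as B3LYP-D3(BJ)/def2-SVP gave them, the barrier in free energy (low modes after Grimme, 1 M) above the reactant at its lowest located minimum in the gas phase is 5.0 kcal/mol at B3LYP-D3(BJ)/def2-SVP, 8.0 kcal/mol at M06-2X/6-31G(d), 7.7 kcal/mol at PBE0-D3(BJ)/def2-TZVP, 9.8 kcal/mol at ωB97X-D/def2-SVP and 7.1 kcal/mol at M06-2X/def2-TZVP. The blind forecast of 31.0 kcal/mol for the barrier in free energy (low modes after Grimme, 1 M) above the reactant at its lowest located minimum at M06-2X/def2-TZVP//B3LYP-D3(BJ)/def2-SVP in the gas phase was 23.9 kcal/mol too high.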